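`C[C:8]#[N+:1][C-:5](C1CC1)[C:6](C)=[O:4]>>C[c:8]1[n:1][c:5](C2CC2)[c:6](C)[o:4]1`

`C[C:8]#[N+:1][C-:5](C)[C:6](C)=[O:4]>>C[c:8]1[n:1][c:5](C)[c:6](C)[o:4]1`

One class holds both reactions shown: taken from left to right as drawn, either one is a ring closure of a C-acyl nitrile ylide to an oxazole.

The one change between the two reactions is the group on C5: the cyclopropyl member carries a cyclopropyl ring there, the methyl member a methyl group. On the left-hand side of each stands an open-chain nitrile ylide, with a formal positive charge on N1 and a formal negative charge on C5. In it C8 is triple-bonded to N1, and C5 is joined to N1 and to the acetyl carbon C6, which is double-bonded to O4. On the right-hand side stands an oxazole with no formal charges, a ring of five atoms: O4, C8, N1, C5 and C6. The right-hand side has one bond that the left-hand side lacks, C8-O4, which closes that ring; no connection between two atoms is gone. C6-O4 drops to a single bond and C5-C6 rises to a double bond, while C8-N1, triple on the left, is a double bond of the ring on the right. The changed group stands directly on C5 on each side, an atom of C5-C6. C8 and O4, the atoms of the new bond, each stand two bonds from C5.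

For both members the reaction energy is taken between the reactant and the product, each at its lowest located minimum, right-hand side less left-hand side; what is compared throughout is the electronic reaction energy in the gas phase; a difference of 1.0 kcal/mol or less is too close to call; above that, the lower reaction energy is the more negative or less positive one; structures are not part of the comparison: reactants and products are those optimised at B3LYP-D3(BJ)/def2-SVP for both levels.

For the reaction energy at B3LYP-D3(BJ)/def2-SVP the calculation returns -43.2 kcal/mol for the cyclopropyl member and -44.0 kcal/mol for the methyl member; with a difference of 0.8 kcal/mol no lower member is named.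

At B3LYP-D3(BJ)/def2-TZVP, -41.0 kcal/mol is computed as the reaction energy of the cyclopropyl member, -42.3 kcal/mol as that of the methyl member: a difference of 1.3 kcal/mol, and the methyl member lies lower.

The difference, the methyl member's reaction energy less the cyclopropyl member's, is itself a reaction energy: that of a formal exchange, the methyl member's reaction run forwards and the cyclopropyl member's run backwards.

Between B3LYP-D3(BJ)/def2-SVP and B3LYP-D3(BJ)/def2-TZVP the shifts in reaction energy are +2.2 kcal/mol for the cyclopropyl member, +1.7 kcal/mol for the methyl member; the difference was -0.8 kcal/mol and becomes -1.3 kcal/mol: a change of 0.5 kcal/mol.

Within the class (40 counted pairs from 41 reactions), by size, reaction energies shift by 2.2 kcal/mol in the median and differences change by 0.4 kcal/mol; eight in ten differences change by no more than 0.7 kcal/mol; for the 29 pairs that can be ranked at B3LYP-D3(BJ)/def2-SVP, the ranking at B3LYP-D3(BJ)/def2-TZVP is the same in 28, reversed in none and too close to call in 1; this pair was itself counted for the class.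

On a further pair from this class, take the difference as it stands at B3LYP-D3(BJ)/def2-SVP and use that value at B3LYP-D3(BJ)/def2-TZVP: eight pairs out of ten stay within 0.7 kcal/mol; in 28 of the 29 ranked pairs the lower member stays the same; for a single reaction energy the median shift is 2.2 kcal/mol: at least twice a difference's 0.4 kcal/mol; agreement between the two settings is counted; the accuracy of either level is a separate matter.

This pair's own difference changes by 0.5 kcal/mol between the two settings, within the rule's 0.7 kcal/mol; no ranking can be given at B3LYP-D3(BJ)/def2-SVP; at B3LYP-D3(BJ)/def2-TZVP the methyl member is the lower.

How often such an estimate holds was counted on some computed cases of the class; for further cases it may hold less often.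

On the same geometries the more reliable ωB97M-V/def2-TZVP gives reaction energies of -51.8 kcal/mol for the cyclopropyl member and -52.3 kcal/mol for the methyl member.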